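Five atoms make up the ring in which the bonds change at the transition state of this step: `Br[C:8]#[N+:3][O-:2].C/[CH:6]=[CH:5]/c1ccc(C(F)(F)F)cc1>>C[C@@H:6]1[C:8](Br)=[N:3][O:2][C@H:5]1c1ccc(C(F)(F)F)cc1`. As drawn, from left to right, this step is a 1,3-dipolar cycloaddition of a nitrile oxide to an alkene.

In `[O-:2][N+:3]#[C:8]Br` the chain of atoms runs from the bromine on C8 through N3 to O2, and formal charges stand on N3 and O2. In `C/[CH:6]=[CH:5]/c1ccc(C(F)(F)F)cc1` the double bond joins C6, which carries the methyl group, to C5, which carries the benzene ring with its trifluoromethyl group. Reading across the arrow, two bonds form: C8-C6 closes one side of the ring and O2-C5 closes the other. C6-C5 drops to a single bond. C8-N3, drawn triple on the left, is drawn double on the right.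

Anyone who wants one number for this step meets several questions at once. How high is the saddle point? Above which starting point does that height apply? And what becomes of it when the energy is evaluated at another level on the same geometries?

Any number needs its convention: here the level is ωB97M-V/def2-TZVP//B3LYP-D3(BJ)/def2-SVP in the gas phase, energies are told in electronic energy and a barrier is measured from the separated molecules, save where something else is named. The calculation arrives at a 10.0 kcal/mol barrier at ωB97M-V/def2-TZVP//B3LYP-D3(BJ)/def2-SVP in the gas phase, in electronic energy, above the separated molecules for this step.

That zero is one of two. The partners also form a complex, the minimum at the reactant end of the path, and this minimum is a starting point of its own. Counted from there, the same saddle point carries a 15.7 kcal/mol barrier at ωB97M-V/def2-TZVP//B3LYP-D3(BJ)/def2-SVP in the gas phase, in electronic energy, above the complex of the two partners. How far apart do the two zeros lie at the level of the geometries? Counted from the complex of the two partners the barrier in electronic energy at B3LYP-D3(BJ)/def2-SVP in the gas phase is 7.7 kcal/mol higher than counted from the separated molecules. The depth of the complex is no sharp number here: in a double-zeta basis close partners borrow each other's basis functions, and that lowers both the complex and the transition state by a few kcal/mol against the separated molecules.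

Next comes the level of theory. The geometries stay fixed throughout this comparison, and only the energy evaluated on them changes. The barrier in electronic energy above the separated molecules in the gas phase, always with the saddle point and the minima on both sides as optimised at B3LYP-D3(BJ)/def2-SVP, comes to 4.7 kcal/mol at B3LYP-D3(BJ)/def2-SVP, 10.5 kcal/mol at B3LYP/6-31G(d), 2.4 kcal/mol at B3LYP-D3(BJ)/6-31G(d), 9.2 kcal/mol at M06-2X/6-31G(d) and 10.0 kcal/mol at ωB97M-V/def2-TZVP.

Three of these levels can be set, one at a time, against the level of the geometries. Going from B3LYP-D3(BJ)/def2-SVP to B3LYP/6-31G(d)//B3LYP-D3(BJ)/def2-SVP, in electronic energy in the gas phase, raises the barrier, counted from the separated molecules, by 5.8 kcal/mol. In the same manner, going from B3LYP-D3(BJ)/def2-SVP to B3LYP-D3(BJ)/6-31G(d)//B3LYP-D3(BJ)/def2-SVP, in electronic energy in the gas phase, lowers the barrier, counted from the separated molecules, by 2.3 kcal/mol. A third comparison stands beside these two: going from B3LYP-D3(BJ)/def2-SVP to M06-2X/6-31G(d)//B3LYP-D3(BJ)/def2-SVP, in electronic energy in the gas phase, raises the barrier, counted from the separated molecules, by 4.5 kcal/mol.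

Where does the step lead? It ends in `C[C@@H:6]1[C:8](Br)=[N:3][O:2][C@H:5]1c1ccc(C(F)(F)F)cc1`, a ring of five atoms in which C8 still bears the bromine. The step shows a reaction energy of -40.0 kcal/mol at B3LYP-D3(BJ)/def2-SVP in the gas phase, in electronic energy, between the minima at the two ends of the path. The path has a reaction energy of -50.5 kcal/mol at ωB97M-V/def2-TZVP//B3LYP-D3(BJ)/def2-SVP in the gas phase, in electronic energy, between the minima at the two ends of the path.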